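`c1cncc([C:6](c2cccnc2)=[O+:4][O-:2])c1.[OH2:8]`

Two pyridine rings sit on the reacting carbon C6, and you can pick them out straight away in the drawing of the whole step: `c1cncc([C:6](c2cccnc2)=[O+:4][O-:2])c1.[OH2:8]>>c1cncc([C:6](c2cccnc2)([O:4][OH:2])[OH:8])c1`. As drawn, from left to right, this step is an addition of the O-H bond of a single water or alcohol molecule across a carbonyl oxide, computed in the gas phase.

What makes up the left side? Two separate molecules. The first is `[O-:2][O+:4]=[C:6](c1cccnc1)c1cccnc1`. Look at its reacting atoms: C6 has a double bond to O4, O4 carries a formal positive charge, and O2, at the end of the chain, carries a formal negative charge. What about the rings on C6? Each has six members, one of them a nitrogen, and each is attached through a carbon with one further ring carbon between it and that nitrogen. The second molecule is water, `[OH2:8]`, whose oxygen is O8 and whose named hydrogen is H8.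

And the right side? You have one molecule, `[OH:2][O:4][C:6]([OH:8])(c1cccnc1)c1cccnc1`, and you will find no formal charge on it. Which bonds are new? Two: C6-O8 forms, and O2-H8 forms. Which bond is gone? O8-H8 breaks. C6-O4 drops to a single bond. What do you now see on C6? You see a hydroxyl group, made up of O8 and the other hydrogen of the water, and a hydroperoxy group, the chain of O4, O2 and H8.

In this class two molecules become one; the level is B3LYP-D3(BJ)/def2-SVP in the gas phase, for geometries and harmonic frequencies too; both reaction energies are taken between the separate, relaxed molecules of the two sides, the reactant side's energy being taken off the product side's. This step's reaction energy: -40.6 kcal/mol in electronic energy, -36.9 kcal/mol with zero-point energy; the correction is +3.7 kcal/mol. The correction is a change in zero-point energy, the energy that every vibration keeps even at absolute zero: one molecule made from two has more vibrations than the two had together. Over all 22,029 computed steps in which two molecules become one, whatever their class, none larger than 28 non-hydrogen atoms, +4.5 kcal/mol is the median correction, and from +3.4 kcal/mol to +5.6 kcal/mol lie four in five; for a similar step of a class not counted here: add 4.5 kcal/mol to its electronic reaction energy; margin 1.1 kcal/mol. That count is mostly of cycloadditions, though, and a whole class of any kind can lie outside its margin. In this one class 95 steps are counted: median correction +3.7 kcal/mol, four fifths of them between +2.9 kcal/mol and +4.9 kcal/mol; this step lies inside that range. The reaction energy with zero-point energy of a further step of this class is estimated by its electronic reaction energy plus 3.7 kcal/mol, the margin being 1.2 kcal/mol, as far as that range reaches from the median; what the margin covers is the correction's spread, not the error of a reaction energy. Here the rule by the count of molecules yields -36.1 kcal/mol and the calculation -36.9 kcal/mol: a gap of 0.8 kcal/mol, inside that rule's margin of 1.1 kcal/mol. With the class's median, -40.6 kcal/mol plus 3.7 kcal/mol, the estimate for this step, -36.9 kcal/mol, meets the computed value to the tenth; here the class's rule comes nearer.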